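The question is how high the barrier of the step `CC/[CH:2]=[N+:5](/C)[CH2-:6].CO[C:4](C)=[CH2:1]>>CC[C@H:2]1[N:5](C)[CH2:6][CH2:1][C@@:4]1(C)OC` stands and what its transition state looks like. The forecaster could see the structures and the bonds that change, and it could see no number of the calculation.

The step drawn here, read from left to right, is a 1,3-dipolar cycloaddition of an azomethine ylide to an alkene. Partner A is `[CH2-:6]/[N+:5](C)=[CH:2]\CC`, which bears C2, N5 and C6, and partner B is `[CH2:1]=[C:4](C)OC`, which bears C1 and C4. In partner A, C2 carries an ethyl group and a hydrogen, N5 carries a methyl group and the formal positive charge, and C6 is a methylene end with the formal negative charge. In partner B, C4 carries a methyl group and a methoxy group, and C1 is a terminal methylene. Two bonds form, C2-C4 and C6-C1, and they close a ring of five atoms in the product `CC[C@H:2]1[N:5](C)[CH2:6][CH2:1][C@@:4]1(C)OC`. C2-N5 drops to a single bond, and C4-C1 drops to a single bond.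

The forecaster reasoned that partner A was electron-rich because it carried only alkyl groups and no electron-withdrawing group. The forecaster reasoned that partner B was electron-rich as well because its methoxy group pushed electron density onto C1. The forecaster judged this pairing poorly matched, and it expected a barrier raised by that mismatch. The forecaster thought C6 the more nucleophilic end of the ylide, and it expected C6-C1 to be the shorter new bond because C1 was an unsubstituted methylene. The forecaster expected C2-C4 to stay the longer one because it joined the ethyl-bearing C2 to a carbon on its way to quaternary. The forecaster reasoned that the methoxy group made this contact electronically less favourable too. Both bonds should still be long beside the final single bonds, and the forecaster concluded that the transition state would be central.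

Now the calculation. The setting, unless another is named: electronic energy, ωB97M-V/def2-TZVP//B3LYP-D3(BJ)/def2-SVP, the gas phase, with a barrier measured from the separated molecules. The barrier in electronic energy above the separated molecules in the gas phase, always with the saddle point and the minima on both sides as optimised at B3LYP-D3(BJ)/def2-SVP, comes to 5.4 kcal/mol at B3LYP-D3(BJ)/def2-SVP, 14.7 kcal/mol at B3LYP/6-31G(d), 8.9 kcal/mol at PBE0-D3(BJ)/def2-TZVP, 11.5 kcal/mol at ωB97X-D/def2-TZVP and 10.1 kcal/mol at ωB97M-V/def2-TZVP. The blind forecast of 15.0 kcal/mol for the barrier in electronic energy above the separated molecules at ωB97M-V/def2-TZVP//B3LYP-D3(BJ)/def2-SVP in the gas phase lies 4.9 kcal/mol over the calculated value. Across the whole step the calculation arrives at a reaction energy of -63.4 kcal/mol between the separate, relaxed molecules of the two sides, in electronic energy at ωB97M-V/def2-TZVP//B3LYP-D3(BJ)/def2-SVP in the gas phase. For the orbitals of the separate molecules, the gap from the HOMO of partner A to the LUMO of partner B at B3LYP-D3(BJ)/def2-SVP, 5.1 eV, is smaller than the gap from the HOMO of partner B to the LUMO of partner A at B3LYP-D3(BJ)/def2-SVP, 6.2 eV.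

Next comes the geometry. Along the path the bonds change in one stage. The optimised saddle point has C6-C1 at 2.39 Å at the transition state. The forecast of 2.15 Å for C6-C1 is 0.24 Å shorter than the calculated value. The second new bond stands at C2-C4 at 2.43 Å. The forecast of 2.45 Å for C2-C4 is 0.02 Å longer than the calculated value and counts as a hit. For comparison, the ring in the finished molecule has C6-C1 at 1.54 Å at the product end of the path and C2-C4 at 1.56 Å.

The electronic structure of the saddle point comes next. By bond order is meant the Wiberg bond order in the IAO basis, by charge the IAO charge, at B3LYP-D3(BJ)/def2-SVP. The two new bonds carry a bond order of 0.31 for C6-C1 at the transition state and a bond order of 0.27 for C2-C4. The bonds already present in the partners stand at a bond order of 1.28 for C2-N5, a bond order of 1.54 for C4-C1 and a bond order of 1.30 for C6-N5. Between the molecules, partner A has given up 0.12 e of charge at the transition state, and partner B has taken up 0.12 e of charge at the transition state.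

That leaves the position of the saddle point on the path. C6-C1 stands at 31% of its change in bond order at the transition state, and C2-C4 stands at 28% of its change in bond order. At the transition state, C6-C1 and C2-C4 are about equally far along. On average the two forming bonds stand at 30% of their change in bond order at the transition state. The blind forecast that the transition state would be central does not hold: the saddle point is early.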